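What the forecaster could see: two structures, the bonds that change, the level, the medium and the question. What it could not see: any number of the calculation. The step as drawn is `CCS[Si:3]C.C[SiH:4](C)C>>CCS[Si@H:3](C)[Si:4](C)(C)C`. The step drawn here, read from left to right, is an insertion of a silylene into the Si-H bond of a hydrosilane. The silylene in this step bears a hetero atom on its silicon. Note for later: partner A is `CCS[Si:3]C`, which bears Si3, and partner B is `C[SiH:4](C)C`, which bears Si4 and H4.

Reading the drawing, Si3 carries a methyl group and an ethylthio group, bound through sulfur, and nothing else. Si4 carries three methyl groups and H4. Three bonds change: Si3-Si4 forms, Si3-H4 forms, Si4-H4 breaks. In the product Si3 bears four substituents: the methyl group, the ethylthio group, the former H4 and the silyl group around Si4.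

The forecaster pictured Si3 as a divalent centre with a filled lone pair and an empty p orbital. It reasoned that a sulfur lone pair should donate into that empty orbital and dampen the electrophilicity of Si3. It judged that the effect should be moderate for sulfur. The methyl groups on Si4 should make H4 more hydridic and help the step along. The forecaster reasoned its way to a single value for the barrier above the complex of the two partners.

The forecaster assumed a strongly exothermic insertion. It reasoned that the transition state should then resemble the complex more than the product. Si4-H4 should stay near its normal length. Si3-H4 should still be noticeably longer than a finished silicon-hydrogen bond. It concluded that the transition state would be early.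

Now the calculation. To fix the terms: what follows is enthalpy at ωB97M-V/def2-TZVP on geometries from B3LYP-D3(BJ)/def2-SVP in the gas phase wherever nothing else is named, with each barrier counted from the complex of the two partners. The charges are IAO charges and the bond orders are of Wiberg's kind, in the IAO basis, at B3LYP-D3(BJ)/def2-SVP. The path has a single stage.

Start with the frontier orbitals. Partner A brings the HOMO of partner A at -6.0 eV at B3LYP-D3(BJ)/def2-SVP and the LUMO of partner A at -2.0 eV at B3LYP-D3(BJ)/def2-SVP. Partner B brings the HOMO of partner B at -8.3 eV at B3LYP-D3(BJ)/def2-SVP and the LUMO of partner B at 1.3 eV at B3LYP-D3(BJ)/def2-SVP. For the two possible pairings, the gap from the HOMO of partner A to the LUMO of partner B at B3LYP-D3(BJ)/def2-SVP, 7.4 eV, is larger than the gap from the HOMO of partner B to the LUMO of partner A at B3LYP-D3(BJ)/def2-SVP, 6.3 eV.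

Now the charge: partner B has given up 0.17 e of charge at the transition state, and partner A has taken up 0.17 e of charge at the transition state. Atom by atom, H4 carries a charge of -0.17 e on H4 at the reactant end of the path, then a charge of -0.07 e on H4 at the transition state. Si3 has a charge of 0.31 e on Si3 at the reactant end of the path, then a charge of 0.26 e on Si3 at the transition state. Si4 has a charge of 1.03 e on Si4 at the reactant end of the path, then a charge of 0.99 e on Si4 at the transition state.

What does reaching that geometry cost? Pulling each partner into shape has a price, and the electronic distortion energy of partner B at B3LYP-D3(BJ)/def2-SVP in the gas phase, 21.7 kcal/mol, is larger than that of partner A, 11.6 kcal/mol. The distorted pair then meets with an electronic interaction energy of -28.7 kcal/mol between the two distorted partners at the transition state at B3LYP-D3(BJ)/def2-SVP in the gas phase. The 11.6 kcal/mol of electronic energy to distort partner A, the 21.7 kcal/mol of electronic energy to distort partner B and the electronic interaction energy of -28.7 kcal/mol between them add up to the barrier of 4.6 kcal/mol in electronic energy above the separated molecules at B3LYP-D3(BJ)/def2-SVP in the gas phase.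

The number these notes care about is a 9.3 kcal/mol barrier in enthalpy above the complex of the two partners at ωB97M-V/def2-TZVP//B3LYP-D3(BJ)/def2-SVP in the gas phase. The blind forecast of 10.0 kcal/mol for the barrier in enthalpy above the complex of the two partners at ωB97M-V/def2-TZVP//B3LYP-D3(BJ)/def2-SVP in the gas phase lies 0.7 kcal/mol over the calculated value and counts as a hit. Over the whole step the calculation has a reaction energy in enthalpy between the minima at the two ends of the path at ωB97M-V/def2-TZVP//B3LYP-D3(BJ)/def2-SVP in the gas phase that comes to -29.9 kcal/mol.

On to the saddle point itself, bond by bond. For the new bond between the two silicon atoms, the optimised structure has an Si3-Si4 distance of 2.45 Å at the transition state, then an Si3-Si4 distance of 2.35 Å at the product end of the path. The new bond to hydrogen ends with an Si3-H4 distance of 1.50 Å, and the saddle point has an Si3-H4 distance of 1.65 Å at the transition state. The forecast of 1.72 Å for Si3-H4 is 0.07 Å longer than the calculated value and counts as a hit. The bond that breaks starts with an Si4-H4 distance of 1.53 Å at the reactant end of the path and reaches an Si4-H4 distance of 1.76 Å at the transition state. The forecast of 1.64 Å for Si4-H4 is 0.12 Å shorter than the calculated value. Set side by side, Si3-H4 at the transition state, 1.65 Å, is shorter than Si4-H4, 1.76 Å.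

How far along is each bond? The saddle point has Si3-Si4 with a bond order of 0.57 at the transition state, Si3-H4 with a bond order of 0.60 and Si4-H4 with a bond order of 0.34. In terms of progress, Si3-Si4 has covered 58% of the way to its product bond order. Si3-H4 has covered 57% of the way to its product bond order, and Si4-H4 has covered 55% of the way to its product bond order. For the pair sharing H4, Si3-H4 and Si4-H4 are about equally far along at the transition state. The three forming and breaking bonds have made 57% of their change in bond order on average at the transition state. The blind forecast that the transition state would be early does not hold: the transition state is central.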